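In `C/[C:2](=[CH:3]/[C:9](c1ccccc1Cl)=[O:6])[O:1][SiH3:5]>>C[C:2](/[CH:3]=[C:9](/c1ccccc1Cl)[O:6][SiH3:5])=[O:1]`, the left side has the silyl group on O1, and O1 sits on C2, which also carries a methyl group. C3 carries one hydrogen and links C2 to C9. C9 holds the ketone oxygen O6 and a phenyl ring with a chlorine ortho to C9. Reading across the arrow, O6-Si5 forms and O1-Si5 breaks. C2-O1 rises to a double bond and O6-C9 drops to a single bond. C3-C2 drops to a single bond and C9-C3 rises to a double bond.

The step drawn here, read from left to right, is a 1,5-shift of a silyl group between the two oxygens of a silyl enol ether of a 1,3-dicarbonyl compound.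

From the structures alone, the chain O1-C2-C3-C9-O6 should hold the two oxygens close together. The forecaster reasoned that silicon could bridge them in a cyclic transition state with both oxygens partly bonded. It thought that five-coordinate silicon should be easily tolerated. A small silyl group should offer little resistance, and O6 should be a good nucleophile toward silicon. The forecaster concluded that the barrier should lie below those of ordinary bond-breaking steps. The two sides were expected to be nearly balanced. The ortho chlorine was expected to twist the ring and weaken its conjugation with the ketone on the left. The forecaster reasoned that the right side would gain conjugation of the ring with the new enol double bond. It expected the product to be slightly the more stable side.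

What follows is electronic energy at ωB97M-V/def2-TZVP on geometries from B3LYP-D3(BJ)/def2-SVP in the gas phase wherever nothing else is named, with each barrier counted from the reactant at its lowest located minimum.

The calculation arrives at a barrier in electronic energy above the reactant at its lowest located minimum at ωB97M-V/def2-TZVP//B3LYP-D3(BJ)/def2-SVP in the gas phase that comes to 5.0 kcal/mol.

The blind forecast of 16.0 kcal/mol for the barrier in electronic energy above the reactant at its lowest located minimum at ωB97M-V/def2-TZVP//B3LYP-D3(BJ)/def2-SVP in the gas phase came out 11.0 kcal/mol too high.

From where can the climb be counted? One molecule stands on each side of the arrow. The calculation also has a barrier in electronic energy above the minimum at the reactant end of the path at ωB97M-V/def2-TZVP//B3LYP-D3(BJ)/def2-SVP in the gas phase that comes to 5.0 kcal/mol.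

How does the height of the climb depend on the method? Keeping the structures of the saddle point and of the minima on both sides as B3LYP-D3(BJ)/def2-SVP gave them, the barrier in electronic energy above the reactant at its lowest located minimum in the gas phase is 4.6 kcal/mol at B3LYP-D3(BJ)/def2-SVP, 4.2 kcal/mol at B3LYP-D3(BJ)/6-31G(d), 6.5 kcal/mol at M06-2X/6-311+G(d,p), 3.5 kcal/mol at PBE0-D3(BJ)/def2-SVP and 5.0 kcal/mol at ωB97M-V/def2-TZVP.

Take the three shifts in turn. Going from B3LYP-D3(BJ)/def2-SVP to B3LYP-D3(BJ)/6-31G(d)//B3LYP-D3(BJ)/def2-SVP, in electronic energy in the gas phase, moves the barrier, counted from the reactant at its lowest located minimum, by 0.4 kcal/mol, which counts as about the same. Next, going from B3LYP-D3(BJ)/def2-SVP to M06-2X/6-311+G(d,p)//B3LYP-D3(BJ)/def2-SVP, in electronic energy in the gas phase, raises the barrier, counted from the reactant at its lowest located minimum, by 1.9 kcal/mol. Last, going from B3LYP-D3(BJ)/def2-SVP to PBE0-D3(BJ)/def2-SVP//B3LYP-D3(BJ)/def2-SVP, in electronic energy in the gas phase, lowers the barrier, counted from the reactant at its lowest located minimum, by 1.1 kcal/mol.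

Now to where the step leads. The step closes with a reaction energy in electronic energy between the minima at the two ends of the path at ωB97M-V/def2-TZVP//B3LYP-D3(BJ)/def2-SVP in the gas phase that comes to 0.5 kcal/mol. Beside it stands a reaction energy in electronic energy between the minima at the two ends of the path at B3LYP-D3(BJ)/def2-SVP in the gas phase that comes to 0.5 kcal/mol. A third figure is a reaction energy in electronic energy between the separate, relaxed molecules of the two sides at ωB97M-V/def2-TZVP//B3LYP-D3(BJ)/def2-SVP in the gas phase that comes to 0.5 kcal/mol. As for the balance of the two sides, the blind forecast of -1.0 kcal/mol for the reaction energy in electronic energy between the separate, relaxed molecules of the two sides at ωB97M-V/def2-TZVP//B3LYP-D3(BJ)/def2-SVP in the gas phase came out 1.5 kcal/mol too low, which counts as a hit.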